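`[H]/N=[CH:9]/[N:3]=[C:8](C)C`

The ring of four reacting atoms at the saddle point consists of H9, C9, N3 and C8, in the step `[H]/N=[CH:9]/[N:3]=[C:8](C)C>>C[CH:8](C)[N:3]=[C:9]=N`. The bonds that change in this step: a carbon-hydrogen bond forms, a carbon-hydrogen bond breaks, a carbon-nitrogen single bond becomes a double bond and a carbon-nitrogen double bond becomes a single bond; the members of its class, steps that start from one molecule, drawn from two public data sets and recomputed here, share this pattern. Membership goes by the changing bonds and by which of them share an atom, not by what else the molecule bears; the largest member has 8 non-hydrogen atoms. The reactant is an open chain: a terminal nitrogen bearing one hydrogen is doubly bonded to C9, C9 is singly bonded to N3, and N3 is doubly bonded to C8. C9 bears H9 as its one hydrogen, C8 bears two methyl groups and no hydrogen, and N3 bears no hydrogen at all. C8 and C9 are both bonded to N3 and have no bond to each other, so H9 is exchanged between two carbons with N3 between them. C9-H9 breaks and C8-H9 forms. C9-N3 rises to a double bond, and C8-N3 drops to a single bond. The product is a carbodiimide in which C9 bears no hydrogen and has two double bonds, one of them to N3. C8, now bearing the former H9, belongs to an isopropyl group on N3. The two barriers told here count from the minimum at the reactant end of the path; in this class one molecule passes through the saddle point; all at B3LYP-D3(BJ)/def2-SVP in the gas phase, the geometries and harmonic frequencies too. To the electronic barrier is added the change in zero-point energy, the energy that a molecule's vibrations keep even at absolute zero. For this step the calculation gives 72.0 kcal/mol in electronic energy and 68.1 kcal/mol with zero-point energy: its correction is -3.9 kcal/mol. 46 steps counted for the class: a median correction of -3.9 kcal/mol, four in five between -4.9 kcal/mol and -3.4 kcal/mol; this step's correction lies inside that range. A margin of 1.0 kcal/mol around the electronic barrier less 3.9 kcal/mol took in at least four in five of these steps: keep it for a further step. Applied here the rule yields 68.1 kcal/mol, the calculation 68.1 kcal/mol; that leaves 0.0 kcal/mol, which is inside the margin.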